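Take this reaction, `FC(F)(F)[C:6]#[N+:7][O-:3].C[C:5](c1ncco1)=[O:8]>>C[C@:5]1(c2ncco2)[O:3][N:7]=[C:6](C(F)(F)F)[O:8]1`, and begin with the bonds you have to make and break: C6-O8 and O3-C5 are the two that form, and no atom-to-atom link is drawn as breaking outright. Instead, two multiple bonds give up part of their order. O8-C5 drops to a single bond, and C6-N7, drawn triple on the left, is drawn double on the right.

Now read the two molecules one at a time. In one, C6 carries the trifluoromethyl group and is tied to N7, and N7 is tied to O3. You see a formal plus charge on N7 and a formal minus charge on O3. In the other, C5 carries a methyl group and a five-membered ring holding one nitrogen and one oxygen, and C5 is double-bonded to O8.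

So C6-O8 joins the carbon that bears the trifluoromethyl group to the carbonyl oxygen, and O3-C5 joins the negatively charged oxygen to the carbonyl carbon. On the right you can count the new ring: C5, O3, N7, C6 and O8, five atoms in all. C5 now holds four different groups: the methyl group, the five-membered ring, O3 and O8.

As drawn, from left to right, this step is a 1,3-dipolar cycloaddition of a nitrile oxide to a carbonyl group.

Two conventions before we walk along the path. Barriers are counted from the complex of the two partners; unless something else is named they are given in electronic energy, in the gas phase, at B3LYP-D3(BJ)/def2-SVP. Also, bond orders are Wiberg bond orders in the IAO basis.

Where does the transition state lie? The transition state lies at 32% of the stretch of the path in which the bonds change. Look at C6-O8 and O3-C5 at that point. 32% into the stretch of the path in which the bonds change, the electronic energy at B3LYP-D3(BJ)/def2-SVP in the gas phase stands at 19.0 kcal/mol above the complex of the two partners; C6-O8 is 1.86 Å long (bond order 0.37), O3-C5 is 2.40 Å long (0.19).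

How high is the barrier, then? The calculation gives a barrier of 19.0 kcal/mol in electronic energy above the complex of the two partners at B3LYP-D3(BJ)/def2-SVP in the gas phase. Beside it stands a barrier of 20.3 kcal/mol in electronic energy above the complex of the two partners at ωB97M-V/def2-TZVP//B3LYP-D3(BJ)/def2-SVP in the gas phase.

How far have the two forming bonds come at this saddle point? The two forming bonds have made 28% of their change in bond order at the transition state, on average: by that measure (under 40% early, over 60% late) it is early; where it lies on the way, in per cent of the stretch, is another measure. The path runs in one stage.

Now turn to C6-O8 and O3-C5 once more, on the other side of the saddle point. 98% into the stretch of the path in which the bonds change, the electronic energy at B3LYP-D3(BJ)/def2-SVP in the gas phase stands at 17.6 kcal/mol below the complex of the two partners; C6-O8 is 1.37 Å long (bond order 1.02), O3-C5 is 1.57 Å long (0.82). The point at 98% of that stretch is not the path's end: its energy stands 4.9 kcal/mol above the minimum at the product end of the path. For the whole step the calculation arrives at a -22.5 kcal/mol reaction energy in electronic energy between the minima at the two ends of the path at B3LYP-D3(BJ)/def2-SVP in the gas phase. On the same geometries the more reliable ωB97M-V/def2-TZVP gives this step a reaction energy of -33.8 kcal/mol.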